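The step to be followed is `c1coc([C:4]2=[CH:9][CH:5]=[CH:2][C@H:6]2[SiH3:1])c1>>c1coc([C@@:4]2([SiH3:1])[CH:6]=[CH:2][CH:5]=[CH:9]2)c1`. On the left the silyl group sits on C6, the one saturated carbon of a five-membered ring, and C6 also carries a hydrogen. The furan ring is attached through a carbon next to its oxygen, and it sits on C4, the ring neighbour of C6. Going round the ring from C6, one meets C4, C9, C5 and C2, and C2 is bonded back to C6. C4 is double-bonded to C9, the other ring double bond joins C5 and C2, and C9, C5 and C2 each bear one hydrogen. On the right C4 carries both the silyl group and the furan ring, while the ring double bonds join C6 to C2 and C5 to C9. No bond of the furan ring stands among those that change. So Si1-C4 forms and Si1-C6 breaks, C6-C2 and C9-C5 each rise to a double bond, and C4-C9 and C5-C2 each drop to a single bond. The step drawn here, read from left to right, is a [1,5]-sigmatropic shift of a silyl group around a cyclopentadiene ring.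

From these structures the forecaster expected a single concerted motion: silicon should bridge two carbons at the transition state, with no intermediate on the way. The forecaster reasoned that the furan ring would be conjugated with the diene on the left and pulled out of that conjugation on the right. It also expected the silyl and furan groups to share one quaternary carbon on the right. The forecaster concluded that the right-hand structure should lie above the left-hand one, and that the transition state should therefore be late. The forecaster argued that silicon would have to move off C6 before it could reach C4, so that Si1-C6 would change before Si1-C4 along the path. The forecaster assumed that the lost conjugation and the shared carbon would both add to the height of the barrier.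

The path itself comes next. The level is B3LYP-D3(BJ)/def2-SVP in the gas phase and the energies are given in electronic energy, unless something else is named; a barrier is counted from the minimum at the reactant end of the path. The charges are IAO charges and the bond orders are of Wiberg's kind, in the IAO basis.

Where does silicon stand on the climb, judged by its distances to C4 and C6? At 23% of the stretch of the path in which the bonds change the electronic energy at B3LYP-D3(BJ)/def2-SVP in the gas phase is 9.2 kcal/mol above the minimum at the reactant end of the path, with Si1-C4 at 2.43 Å (bond order 0.12), Si1-C6 at 1.99 Å (0.72).

The next place to look is the top of the climb, the saddle point, and the energy needed to reach it. The calculation finds a barrier in electronic energy above the minimum at the reactant end of the path at B3LYP-D3(BJ)/def2-SVP in the gas phase that comes to 17.7 kcal/mol. Beside it stands a barrier in electronic energy above the minimum at the reactant end of the path at ωB97M-V/def2-TZVP//B3LYP-D3(BJ)/def2-SVP in the gas phase that comes to 14.8 kcal/mol. For the height of the climb, the blind forecast of 17.0 kcal/mol for the barrier in electronic energy above the minimum at the reactant end of the path at B3LYP-D3(BJ)/def2-SVP in the gas phase was 0.7 kcal/mol too low, which counts as a hit.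

Where on the path does the saddle point lie? The transition state comes at 54% of the stretch of the path in which the bonds change. The blind forecast that the transition state would be late does not hold: judged by how far the bond changes have come, the transition state is central.

Do the two silicon-carbon bonds change together or one after the other? Si1-C6 and Si1-C4 are about equally far along at the transition state. Si1-C6 is half changed at 51% of the stretch of the path in which the bonds change, and Si1-C4 is half changed at 52% of that stretch. The blind forecast that Si1-C6 would change before Si1-C4 along the path stays open: the calculation does not settle it.

The form of the whole profile is the next question. On that shape, the forecast that the path would run in one stage holds: along the path the bonds change in one stage.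

One place on the path remains to be looked at: the two silicon-carbon distances beyond the saddle point. At 100% of the stretch of the path in which the bonds change the electronic energy at B3LYP-D3(BJ)/def2-SVP in the gas phase is 9.6 kcal/mol above the minimum at the reactant end of the path, with Si1-C4 at 1.97 Å (bond order 0.71), Si1-C6 at 2.60 Å (0.07). For the step as a whole the calculation has a reaction energy in electronic energy between the minima at the two ends of the path at B3LYP-D3(BJ)/def2-SVP in the gas phase that comes to 8.3 kcal/mol.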